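Two bonds have to be made and none has to be broken in `C[C:2](=[O:6])[C:1](C(F)(F)F)=[C:3]=[O:10].CO[C:4]#[CH:7]>>CO[c:4]1[o:6][c:2](C)[c:1](C(F)(F)F)[c:3](=[O:10])[cH:7]1`: O6-C4 and C3-C7. As drawn, from left to right, this step is a [4+2] cycloaddition of an alpha-oxoketene with an alkyne to a 4H-pyran-4-one. In the alpha-oxoketene, C3 is the ketene carbon, doubly bonded to both O10 and C1. C1 bears a trifluoromethyl group and is singly bonded to C2, the carbonyl carbon of an acetyl group, whose oxygen is O6. The alkyne is a terminal one: C4 bears a methoxy group, C7 bears a hydrogen, and a triple bond joins them. O6-C4 ties the acetyl oxygen to the methoxy-bearing alkyne carbon, and C3-C7 ties the ketene carbon to the hydrogen-bearing alkyne carbon. The six-membered ring of the product runs through O6, C2, C1, C3, C7 and C4. Within it, O6-C2 drops to a single bond, C2-C1 rises to a double bond, C1-C3 drops to a single bond, and C4-C7 drops to a double bond. In the product, C4 carries two oxygen atoms, O6 and the methoxy oxygen. Barriers are heights above the separated molecules; nothing was optimised in a solvent model: the gas-phase geometries are kept, and the energy in such a model is computed on them as they are; one level serves throughout, B3LYP-D3(BJ)/def2-SVP, and the energies are electronic. For this step a barrier of 2.9 kcal/mol in the gas phase stands beside one of 4.9 kcal/mol in a conductor-like polarizable continuum model of acetonitrile; that makes a shift of +2.0 kcal/mol. Among the steps counted for the class, 277 in all, this change of medium moves the barrier by +2.6 kcal/mol in the median; +1.4 kcal/mol to +3.3 kcal/mol covers eight of ten steps; this step, itself counted, lies within that span. For a further step that belongs to this class, the class's rule gives that step's barrier in the conductor-like model of acetonitrile as the one in the gas phase plus 2.6 kcal/mol, plus or minus 1.2 kcal/mol, the farthest that the span runs from its median; the margin tells how well the one medium's barrier can stand in for the other's, nothing on the continuum model's accuracy. This step's barrier by the rule is 2.9 kcal/mol plus 2.6 kcal/mol, which is 5.5 kcal/mol; in the conductor-like model of acetonitrile the calculation finds 4.9 kcal/mol; the gap, 0.6 kcal/mol, lies inside the margin; with nothing added the gap would be 2.0 kcal/mol.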